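Read from the drawn structures, the two partners are `N[CH:3]=[O:8]` and `C[CH:5]1[CH:6]=[CH:9]1`. In the first, the carbonyl carbon C3 carries an amino group and is doubly bonded to O8. In the second, a three-membered carbon ring holds the methyl-bearing C5 and the two doubly bonded carbons C6 and C9. The product `C/[CH:5]=[CH:9]\[CH:6]1[O:8][CH:3]1N` has a three-membered ring of C6, O8 and C3, with the amino group still on C3 and a propenyl chain on C6. To get there, C3-C6 forms, C6-O8 forms and C6-C5 breaks. In the drawings C3-O8 drops to a single bond, C6-C9 drops to a single bond, and C9-C5 rises to a double bond.

The forecaster reasoned that opening the carbon ring at C6 would be the hard part of the step. It reasoned that the amide carbonyl should give little assistance while the ring bond stretches. The transition state was therefore expected to consist mainly of that stretching, and the forecaster guessed a barrier on that basis. Once C6 was freed, the forecaster expected the oxygen lone pair to capture it, so that C6-O8 would change before C3-C6. The forecaster pictured the path as running in two stages through a single saddle point, with ring opening expected to come before closure of the new ring. The forecaster judged that such a saddle point would be central between complex and product.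

Two conventions are needed for what comes next: bond orders are Wiberg bond orders in the IAO basis, and energies are given in electronic energy at B3LYP-D3(BJ)/def2-SVP in the gas phase, unless something else is named, and a barrier is counted from the complex of the two partners.

Where do the three atoms around C6 stand at the reactant end of the path? In the calculation, at 1% of the stretch of the path in which the bonds change the electronic energy at B3LYP-D3(BJ)/def2-SVP in the gas phase is 25.3 kcal/mol above the complex of the two partners, with C3-C6 at 2.54 Å (bond order 0.01), C6-O8 at 2.03 Å (0.14), C6-C5 at 1.50 Å (0.95). The thing to look at next is the same set of three contacts at the top of the profile, where the oxygen, the carbonyl carbon and the ring carbon C5 all compete for a place at C6. There, at 73% of that stretch the energy is 69.4 kcal/mol, with C3-C6 at 1.75 Å (bond order 0.50), C6-O8 at 1.43 Å (0.89), C6-C5 at 1.74 Å (0.53). As to the location of the saddle point, the transition state lies at 73% of the stretch of the path in which the bonds change.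

Position on the path is thereby settled: the blind forecast that the transition state would be central does not hold: judged by how far the bond changes have come, the transition state is late. The individual bonds can be located by their midpoints. For the oxygen contact, C6-O8 is half changed at 27% of the stretch of the path in which the bonds change, and for the new carbon-carbon contact, C3-C6 is half changed at 71% of that stretch. Concerning the sequence of the two new bonds, the blind forecast that C6-O8 would change before C3-C6 along the path holds: along the path C3-C6 lags behind C6-O8. For the ring bond relative to the oxygen contact, along the path C6-C5 lags behind C6-O8. The guess that the carbon ring would open with little assistance, before the oxygen captured C6, therefore does not hold. The blind forecast that the path would run in two stages does not hold: along the path the bonds change in one stage.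

What remains is the height of the climb. The optimised path yields a barrier of 69.4 kcal/mol in electronic energy above the complex of the two partners at B3LYP-D3(BJ)/def2-SVP in the gas phase; single-point energies on the same geometries return a barrier of 68.9 kcal/mol in electronic energy above the complex of the two partners at ωB97M-V/def2-TZVP//B3LYP-D3(BJ)/def2-SVP in the gas phase. On the height, the blind forecast of 38.0 kcal/mol for the barrier in electronic energy above the complex of the two partners at B3LYP-D3(BJ)/def2-SVP in the gas phase came out 31.4 kcal/mol too low.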